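Student: Which bonds change in `[CH:6]#[N+:3][NH-:7].C[C:1]#[C:4]C1CCCC1>>C[c:1]1[nH:7][n:3][cH:6][c:4]1C1CCCC1`, and what happens along the path from left to right?

Tutor: Take the bonds that have to be made, and read them off the labels. Two bonds form, C6-C4 and N7-C1. No bond is marked as breaking, and every atom keeps the neighbours it has on the left.

Now look at each molecule in turn. `[CH:6]#[N+:3][NH-:7]` is a chain of three heavy atoms, C6, N3 and N7. C6 carries a hydrogen and is joined to N3 by a triple bond. N3 bears the formal positive charge, and N7 carries the other hydrogen and the formal negative charge. `C[C:1]#[C:4]C1CCCC1` has its triple bond between C1 and C4. C1 bears a methyl group and C4 bears the cyclopentyl ring, and neither of these two carbons carries a hydrogen.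

The two ends of the chain, C6 and N7, are the atoms that reach the alkyne: C6 goes to C4, and N7 goes to C1. Read around the right side and you meet C1, N7, N3, C6 and C4, so a ring of five atoms closes, with the methyl group on C1 and the cyclopentyl ring on C4. The hydrogen on N7 stays on N7 and the hydrogen on C6 stays on C6, so neither moves. C6-N3 and C4-C1, triple bonds on the left, both stand inside the new ring on the right.

As drawn, from left to right, this step is a 1,3-dipolar cycloaddition of a nitrile imine to an alkyne.

Three things are open now: where the transition state lies, how far the forming bonds have changed there, and how high the barrier stands. Two conventions go with the numbers. Unless something else is named, an energy here is an electronic energy at B3LYP-D3(BJ)/def2-SVP in the gas phase and a barrier is counted from the complex of the two partners. The bond orders are of Wiberg's kind, in the IAO basis and the charges are IAO charges.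

Put your eye on the two new bonds, C6-C4 and N7-C1, and on the energy beside them: 1% of the way along the stretch of the path in which the bonds change, the electronic energy at B3LYP-D3(BJ)/def2-SVP in the gas phase lies 10.5 kcal/mol above the complex of the two partners; C6-C4 measures 2.55 Å (bond order 0.08), N7-C1 measures 2.70 Å (0.06).

Where does the transition state lie? 19% of the stretch of the path in which the bonds change lies before the transition state.

How far have the forming bonds changed at that place? At the transition state the two forming bonds stand, on average, at 16% of their change in bond order; under 40% counts as early and over 60% as late, so it is early; the per cent of the stretch measures something else, the place on the way.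

How high is the barrier? The calculation gives a 13.4 kcal/mol barrier above the complex of the two partners, in electronic energy at B3LYP-D3(BJ)/def2-SVP in the gas phase. Right beside it stands a 15.0 kcal/mol barrier above the complex of the two partners, in electronic energy at ωB97M-V/def2-TZVP//B3LYP-D3(BJ)/def2-SVP in the gas phase.

The path runs in one stage.

Where do C6-C4 and N7-C1 stand toward the close of the stretch? 99% of the way along the stretch of the path in which the bonds change, the electronic energy at B3LYP-D3(BJ)/def2-SVP in the gas phase lies 84.6 kcal/mol below the complex of the two partners; C6-C4 measures 1.45 Å (bond order 1.25), N7-C1 measures 1.44 Å (1.17).

At 99% of that stretch the path is not yet at its end: the energy there lies 14.9 kcal/mol above the minimum at the product end of the path. The step has a -99.5 kcal/mol reaction energy between the minima at the two ends of the path, in electronic energy at B3LYP-D3(BJ)/def2-SVP in the gas phase.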